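`C[S@:8](=[O:9])[CH2:7][CH2:3]c1ccc(Br)cc1>>C[S:8][OH:9].Brc1ccc([CH:3]=[CH2:7])cc1`

`COc1ccccc1[CH2:3][CH2:7][S@@:8](C)=[O:9]>>COc1ccccc1[CH:3]=[CH2:7].C[S:8][OH:9]`

Each of the two reactions drawn here, read from left to right, is a sulfoxide syn elimination.

The 4-bromophenyl member and the 2-methoxyphenyl member share the same reacting end. Each molecule is a sulfoxide with a two-carbon chain running to a benzene ring. S8 carries a methyl group and the oxygen O9, and it is joined to the methylene carbon C7. C7 is joined to C3, which bears the hydrogen H3 and the ring. The bonds change alike in both reactions: H3-C3 breaks, H3-O9 forms, C7-S8 breaks, S8-O9 drops to a single bond, and C3-C7 rises to a double bond.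

The one group that is changed is the aryl group, which stands directly on C3, the carbon where H3-C3 breaks. In the 4-bromophenyl member, the ring carries a bromine atom across the ring from the carbon joined to C3. In the 2-methoxyphenyl member, it carries a methoxy group on the ring carbon next to that same carbon.

Each reaction gives two products. One is methanesulfenic acid in both cases, with S8 bound to its methyl group and to O9, and with the former H3 on O9. The other is a styrene with C3 and C7 as its vinyl carbons, carrying the bromine atom in the 4-bromophenyl member and the methoxy group in the 2-methoxyphenyl member.

Electronic energy and the level B3LYP-D3(BJ)/def2-SVP hold for every barrier here; two barriers that lie 1.0 kcal/mol or less apart count as too close to call; each structure is the one optimised in the gas phase, and the solvent model is laid on it by a single point; for either member a barrier is the height above the reactant at its lowest located minimum.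

In the gas phase one finds a barrier of 23.6 kcal/mol for the 4-bromophenyl member and of 25.2 kcal/mol for the 2-methoxyphenyl member; the gap is 1.6 kcal/mol, and the lower barrier is the 4-bromophenyl member's.

The 4-bromophenyl member comes to a barrier of 25.4 kcal/mol in a conductor-like polarizable continuum model of acetonitrile, the 2-methoxyphenyl member to one of 26.9 kcal/mol; the gap is 1.5 kcal/mol, and the lower barrier is the 4-bromophenyl member's.

Going from the gas phase to the conductor-like model of acetonitrile, the barrier of the 4-bromophenyl member moves by +1.8 kcal/mol, that of the 2-methoxyphenyl member by +1.7 kcal/mol; taken as the 2-methoxyphenyl member's barrier less the 4-bromophenyl member's, the gap is +1.6 kcal/mol in the gas phase and +1.5 kcal/mol in the conductor-like model of acetonitrile, a move of 0.1 kcal/mol.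

Across 74 counted pairs of 69 reactions in this class, 1.8 kcal/mol is the median size of a barrier's move and 0.5 kcal/mol that of a gap's; eight of ten gaps move by 1.5 kcal/mol or less; of the 59 pairs whose gap is called in the gas phase, the order is kept in the conductor-like model of acetonitrile by 53, turned round by 2 and too close to call for 4; the count holds this pair too.

Where a further pair of the class comes in, carry the gap over from the gas phase to the conductor-like model of acetonitrile unchanged and allow 1.5 kcal/mol, which covers eight cases of ten; against a gap's 0.5 kcal/mol, a barrier's own median move is 1.8 kcal/mol: twice as much or more; the 1.5 kcal/mol comes from the spread of the gaps' moves and holds nothing of the error of the continuum model.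

This pair's own move of the gap, 0.1 kcal/mol, lies within the 1.5 kcal/mol of eight in ten; the 4-bromophenyl member has the lower barrier in the gas phase and in the conductor-like model of acetonitrile alike: the order holds.

How often such an estimate holds was counted on some computed cases of the class; for further cases it may hold less often.

With the geometries unchanged, a better level, ωB97M-V/def2-TZVP, gives gas-phase barriers of 34.5 kcal/mol for the 4-bromophenyl member and 36.6 kcal/mol for the 2-methoxyphenyl member.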